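On seeing `CC(C)(C)[N+:2](=[CH2:3])[O-:6].COC[C:7]#[CH:9]>>COC[C:7]1=[CH:9][CH2:3][N:2](C(C)(C)C)[O:6]1`, the forecaster judged the alkyne to be a nearly unactivated dipolarophile. As drawn, from left to right, this step is a 1,3-dipolar cycloaddition of a nitrone to an alkyne. Partner A is `[CH2:3]=[N+:2]([O-:6])C(C)(C)C`, which bears N2, C3 and O6, and partner B is `[CH:9]#[C:7]COC`, which bears C7 and C9. In partner A, N2 bears the tert-butyl group and the formal positive charge, O6 bears the formal negative charge, and C3 is a methylene end. In partner B, C9 is the terminal carbon and C7 is the internal carbon that carries the methoxymethyl group. Two bonds form, C3-C9 and O6-C7, and C3-N2 drops to a single bond. The product as drawn is a five-membered ring that keeps a double bond between C7 and C9.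

The forecaster reasoned that an alkyne without strong activation would be a poor dipolarophile, and it concluded that the barrier would exceed that of an activated alkene. The forecaster expected the carbon-oxygen bond to be the longer new bond at the transition state because it mistook C3 for the nucleophilic end of the dipole, which in a nitrone is the oxygen, and pictured C9 as the more electrophilic terminal carbon. The forecaster inferred an early transition state because it assumed an exothermic step with both new bonds still long.

In the calculation the path has a single stage, and the transition state carries a single imaginary frequency of 403i cm-1. Of the stretching of the two forming bonds in the imaginary mode, C3-C9 makes up 70%, and of the stretching of the two forming bonds in the imaginary mode, O6-C7 makes up 30%. The optimised transition state has a C3-C9 distance of 2.13 Å at the transition state. The forecast of 2.20 Å for C3-C9 was 0.07 Å too long, which counts as a hit. The carbon-oxygen contact in that structure is an O6-C7 distance of 2.17 Å, and the forecast of 2.40 Å for O6-C7 was 0.23 Å too long. The finished ring has a C3-C9 distance of 1.50 Å at the product end of the path and an O6-C7 distance of 1.36 Å.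

How far have the bonds come? The charges are IAO charges and the bond orders are of Wiberg's kind, in the IAO basis, at B3LYP-D3(BJ)/def2-SVP. The transition state shows C3-C9 with a bond order of 0.38 at the transition state and O6-C7 with a bond order of 0.29. The bonds already present in the two partners stand at C3-N2 with a bond order of 1.39, C9-C7 with a bond order of 2.48 and N2-O6 with a bond order of 1.23. C3-C9 has covered 37% of the way to its product bond order, and O6-C7 has covered 26% of the way to its product bond order. The two forming bonds have made 32% of their change in bond order on average, and the structure has a synchronicity of 0.84 at the transition state. As for the look of the transition state, the blind forecast that the transition state would be early holds: the transition state is early. The atoms of the carbon-oxygen bond can be followed by their charges: O6 starts with a charge of -0.52 e on O6 at the reactant end of the path and arrives at a charge of -0.45 e on O6 at the transition state. Its partner atom C7 starts with a charge of -0.02 e on C7 at the reactant end of the path and arrives at a charge of 0.01 e on C7 at the transition state.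

The separate molecules also have frontier orbitals to compare. Partner A has the HOMO of partner A at -6.0 eV at B3LYP-D3(BJ)/def2-SVP and the LUMO of partner A at -0.6 eV at B3LYP-D3(BJ)/def2-SVP. Partner B has the HOMO of partner B at -7.4 eV at B3LYP-D3(BJ)/def2-SVP and the LUMO of partner B at 0.6 eV at B3LYP-D3(BJ)/def2-SVP. The two possible pairings give a gap of 6.6 eV from the HOMO of partner A to the LUMO of partner B at B3LYP-D3(BJ)/def2-SVP and a gap of 6.8 eV from the HOMO of partner B to the LUMO of partner A at B3LYP-D3(BJ)/def2-SVP.

Energies come next. The level is ωB97M-V/def2-TZVP//B3LYP-D3(BJ)/def2-SVP in the gas phase, the energies are given in electronic energy and a barrier is counted from the separated molecules, unless something else is named. The overall step carries a reaction energy of -51.4 kcal/mol at ωB97M-V/def2-TZVP//B3LYP-D3(BJ)/def2-SVP in the gas phase, in electronic energy, between the separate, relaxed molecules of the two sides. Bending the reactants into the geometry of the crossing point has a price, and for the nitrone side the calculation gives 11.5 kcal/mol of electronic energy to distort partner A into its transition-state shape at B3LYP-D3(BJ)/def2-SVP in the gas phase. The alkyne side needs 9.4 kcal/mol of electronic energy to distort partner B into its transition-state shape at B3LYP-D3(BJ)/def2-SVP in the gas phase. Once distorted, the two meet with an electronic interaction energy of -15.1 kcal/mol between the two distorted partners at the transition state at B3LYP-D3(BJ)/def2-SVP in the gas phase. The 11.5 kcal/mol of electronic energy to distort partner A, the 9.4 kcal/mol of electronic energy to distort partner B and the electronic interaction energy of -15.1 kcal/mol between them add up to the barrier of 5.8 kcal/mol in electronic energy above the separated molecules at B3LYP-D3(BJ)/def2-SVP in the gas phase. The step's reference value is a barrier of 10.8 kcal/mol at ωB97M-V/def2-TZVP//B3LYP-D3(BJ)/def2-SVP in the gas phase, in electronic energy, above the separated molecules. The blind forecast of 15.0 kcal/mol for the barrier in electronic energy above the separated molecules at ωB97M-V/def2-TZVP//B3LYP-D3(BJ)/def2-SVP in the gas phase was 4.2 kcal/mol too high.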